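Take the reaction in front of you, `[CH:6]#[N+:1][CH2-:5].C[N:7](C)/[CH:9]=[CH:4]/C=O>>C[N:7](C)[C@H:9]1[CH:6]=[N:1][CH2:5][C@@H:4]1C=O`, and read off what sits at its reacting atoms: C9 carries a dimethylamino group through N7, and its neighbour C4 carries an aldehyde group. As drawn, from left to right, this step is a 1,3-dipolar cycloaddition of a nitrile ylide to an alkene. What is the ylide here? It is `[CH:6]#[N+:1][CH2-:5]`, a chain of three atoms: C6 bears one hydrogen and a triple bond to N1, N1 has the positive charge, and C5 is a methylene end with the negative charge. And the alkene? That is `C[N:7](C)/[CH:9]=[CH:4]/C=O`, where the double bond joins C9 to C4, and each of those carbons bears one hydrogen. Which bonds must you draw? Two bonds form, C6-C9 and C5-C4, one at each end of the chain, and C9-C4 drops to a single bond. What do you get? The product, `C[N:7](C)[C@H:9]1[CH:6]=[N:1][CH2:5][C@@H:4]1C=O`, has a five-membered ring of C6, N1, C5, C4 and C9, with a double bond between C6 and N1 and neither formal charge left. C9 and C4 are stereocentres in the product as drawn. All barriers rest on electronic energies from B3LYP-D3(BJ)/def2-SVP; as its zero a barrier has the separated molecules; a solvent model enters by single points alone, on the geometries optimised in the gas phase. For this step the calculation gives a barrier of 5.6 kcal/mol in the gas phase and of 7.1 kcal/mol in a conductor-like polarizable continuum model of toluene, a shift of +1.5 kcal/mol with the change of medium. Across the 166 steps counted in this class, a median shift of +1.0 kcal/mol is found, and a span of +0.5 kcal/mol to +1.5 kcal/mol for eight of ten; this step belongs to those counted and lies at the upper edge of that span. With a further step of the class in view, the class's rule gives that step's barrier in the conductor-like model of toluene as the one in the gas phase plus 1.0 kcal/mol, in most cases within 0.5 kcal/mol, the farthest that the span runs from its median; the margin is on the shift alone, not on how true the continuum model is. With this step's own numbers the rule reads 5.6 kcal/mol plus 1.0 kcal/mol, or 6.6 kcal/mol; the barrier computed in the conductor-like model of toluene is 7.1 kcal/mol, so that 0.5 kcal/mol lies between the two, inside the margin; had nothing been added, 1.5 kcal/mol would lie between the two.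

How often such an estimate holds was counted on some computed cases of the class; for further cases it may hold less often.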